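Question: for the cycloaddition `C[C:4]#[N+:2][O-:1].COC(=O)[C:6](Cl)=[CH2:3]>>COC(=O)[C@@:6]1(Cl)[O:1][N:2]=[C:4](C)[CH2:3]1`, what does the phrase "the barrier" mean once the kind of energy is named?

Answer. The reacting atoms O1, N2, C4, C3 and C6 close a ring of five at the saddle point, with the ester carbonyl group s-cis to the reacting C3-C6 double bond. The nitrile oxide `C[C:4]#[N+:2][O-:1]` brings O1, N2 and C4, with the formal negative charge on O1 and the positive one on N2. The alkene `COC(=O)[C:6](Cl)=[CH2:3]` brings the methylene end C3 and the carbon C6, which bears both the chlorine and the ester group. C4-C3 forms and O1-C6 forms, C4-N2 drops to a double bond, and C3-C6 drops to a single bond. The product `COC(=O)[C@]1(Cl)CC(C)=NO1` holds a five-membered ring with chlorine and ester on the carbon next to oxygen.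

There is one saddle point and there are two separate reactants. How high does the saddle point lie, and how does that height depend on the kind of energy in which it is quoted?

An energy needs a convention: what follows is electronic energy at ωB97M-V/def2-TZVP on geometries from B3LYP-D3(BJ)/def2-SVP in the gas phase wherever nothing else is named, with each barrier counted from the separated molecules. For the bare climb the calculation finds an 11.3 kcal/mol barrier in electronic energy above the separated molecules at ωB97M-V/def2-TZVP//B3LYP-D3(BJ)/def2-SVP in the gas phase.

Zero-point energy is the vibrational energy that a molecule keeps even in its lowest quantum state. With this term included the saddle point stands as a 12.1 kcal/mol barrier in electronic energy with zero-point energy above the separated molecules at ωB97M-V/def2-TZVP//B3LYP-D3(BJ)/def2-SVP in the gas phase. For this correction alone, going from electronic energy to electronic energy with zero-point energy at B3LYP-D3(BJ)/def2-SVP in the gas phase moves the barrier, counted from the separated molecules, by 0.8 kcal/mol, which counts as about the same.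

Thermal terms come next, and the result is an 11.7 kcal/mol barrier in enthalpy above the separated molecules at ωB97M-V/def2-TZVP//B3LYP-D3(BJ)/def2-SVP in the gas phase. Here going from electronic energy to enthalpy at B3LYP-D3(BJ)/def2-SVP in the gas phase moves the barrier, counted from the separated molecules, by 0.3 kcal/mol, which counts as about the same.

What happens on passing to free energy? Computed with all modes harmonic, the same saddle point gives a 23.7 kcal/mol barrier in free energy (harmonic, 1 atm) above the separated molecules at ωB97M-V/def2-TZVP//B3LYP-D3(BJ)/def2-SVP in the gas phase. As for the correction, going from electronic energy to free energy (harmonic, 1 atm) at B3LYP-D3(BJ)/def2-SVP in the gas phase raises the barrier, counted from the separated molecules, by 12.3 kcal/mol.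

The standard state is a further choice. Quoted for the other standard state, the step has a 21.8 kcal/mol barrier in free energy (harmonic, 1 M) above the separated molecules at ωB97M-V/def2-TZVP//B3LYP-D3(BJ)/def2-SVP in the gas phase.

The low vibrational modes can also be treated differently. In that treatment, going from electronic energy to free energy (low modes after Grimme, 1 atm) at B3LYP-D3(BJ)/def2-SVP in the gas phase raises the barrier, counted from the separated molecules, by 12.9 kcal/mol. The optimised structure then yields a 22.4 kcal/mol barrier in free energy (low modes after Grimme, 1 M) above the separated molecules at ωB97M-V/def2-TZVP//B3LYP-D3(BJ)/def2-SVP in the gas phase, and beside it stands a 24.3 kcal/mol barrier in free energy (low modes after Grimme, 1 atm) above the separated molecules at ωB97M-V/def2-TZVP//B3LYP-D3(BJ)/def2-SVP in the gas phase.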